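The bonds to be made and broken carry their atom labels in the reaction `C[C:7](=[O:4])[CH:1]=[C:9]=[O:6].FC(F)(F)[C:10]#[C:8]C(F)(F)F>>C[c:7]1[o:4][c:10](C(F)(F)F)[c:8](C(F)(F)F)[c:9](=[O:6])[cH:1]1`. The step drawn here, read from left to right, is a [4+2] cycloaddition of an alpha-oxoketene with an alkyne to a 4H-pyran-4-one. Two bonds form, O4-C10 and C9-C8, and no bond breaks. In `C[C:7](=[O:4])[CH:1]=[C:9]=[O:6]`, C7 carries a methyl group and a double bond to O4, and a single bond joins C7 to C1. C1 bears a single hydrogen and a double bond to C9, and C9, the middle carbon of the ketene unit, is doubly bonded to O6. The atoms O4, C7, C1 and C9 make up the unbranched run whose two ends are the reacting atoms of this molecule. In `FC(F)(F)[C:10]#[C:8]C(F)(F)F`, a triple bond joins C10 to C8, and each of these carbons bears a trifluoromethyl group. C10 and C8 are alike as drawn, so either end of the alkyne can take O4 and give the same product. O4-C10 joins the ketone oxygen to one alkyne carbon, and C9-C8 joins the ketene carbon to the other. O4-C7 drops to a single bond, C7-C1 rises to a double bond, and C1-C9 drops to a single bond. C10-C8, triple in the alkyne, is double in the product. The product `C[c:7]1[cH:1][c:9](=[O:6])[c:8](C(F)(F)F)[c:10](C(F)(F)F)[o:4]1` has a six-membered ring of O4, C10, C8, C9, C1 and C7, with C7 and C10 as the ring neighbours of O4. O6 lies outside this ring as the carbonyl oxygen on C9. Every barrier here is an electronic energy at B3LYP-D3(BJ)/def2-SVP; a solvent model enters by single points alone, on the geometries optimised in the gas phase; the zero of every barrier is the separated molecules. For this step a barrier of 12.1 kcal/mol in the gas phase stands beside one of 12.9 kcal/mol in a conductor-like polarizable continuum model of toluene; that makes a shift of +0.8 kcal/mol. Across the 277 steps counted in this class, the same change of medium shifts the barrier by +1.4 kcal/mol in the median, and by +0.8 kcal/mol to +1.8 kcal/mol in eight of ten; this step, itself counted, lies at the lower edge of that span. For a further step that belongs to this class, the class's rule gives that step's barrier in the conductor-like model of toluene as the one in the gas phase plus 1.4 kcal/mol; the margin that goes with the estimate is 0.6 kcal/mol (so far does the span reach from its median); such a margin leaves the continuum model's own error aside. Carried out on this step, the rule gives 12.1 kcal/mol plus 1.4 kcal/mol, that is 13.5 kcal/mol, while the conductor-like model of toluene gives 12.9 kcal/mol, so that 0.6 kcal/mol lies between the two, inside the margin; with nothing added the gap would be 0.8 kcal/mol. B3LYP-D3(BJ)/def2-SVP puts this step's gas-phase barrier too low: on the same geometries ωB97M-V/def2-TZVP gives 19.1 kcal/mol.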